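`C=[CH:3][CH3:6].N[NH2:8]`

Let me see what is drawn. C3 is the middle carbon of propene. It carries a methylene end through its double bond and the methyl carbon C6 through a single bond. N8 is one nitrogen of hydrazine. It carries H8, a second hydrogen and the other nitrogen. The reaction as drawn is `C=[CH:3][CH3:6].N[NH2:8]>>[CH4:6].C=[CH:3][NH:8]N`. I list the changes. C6-H8 forms. C3-N8 forms. N8-H8 breaks. C6-C3 breaks. So the methyl group leaves C3 as methane, and N8 takes its place. The reacting atoms C3, C6, H8 and N8 form a ring of four atoms at the transition state.

What would one expect from these structures? The forecaster reasoned that nothing assists this step. It argued that a neutral nitrogen would have to cut an unactivated carbon-carbon bond, and that this would cost dearly. The forecaster thought the lone pair on N8 would be the only real nucleophile. N8 should therefore attack C3 and stretch C6-C3. That should build carbanion-like character on C6. C6 should then pull H8 off N8. The forecaster expected N8-H8 to loosen before C6-H8 is really made. It concluded that the transition state would be late, with C6-C3 nearly gone. The path should run in two stages: heavy atoms first, then the hydrogen.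

Now I follow the path from the reactant end. I need a convention: energies are given in electronic energy at B3LYP-D3(BJ)/def2-SVP in the gas phase, unless something else is named, and a barrier is counted from the complex of the two partners. A word on the bonds too: by bond order is meant the Wiberg bond order in the IAO basis. The atoms I watch are C3 and N8. 25% into the stretch of the path in which the bonds change, the electronic energy at B3LYP-D3(BJ)/def2-SVP in the gas phase stands at 48.6 kcal/mol above the complex of the two partners; C6-H8 is 2.44 Å long (bond order 0.00), C3-N8 is 1.69 Å long (0.59), N8-H8 is 1.03 Å long (0.89), C6-C3 is 1.60 Å long (0.97).

Where does the transition state lie? The transition state lies at 70% of the stretch of the path in which the bonds change. As for its character, the blind forecast that the transition state would be late does not hold: the four forming and breaking bonds have made 46% of their change in bond order at the transition state, on average: by that measure (under 40% early, over 60% late) it is central; where it lies on the way, in per cent of the stretch, is another measure.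

How high is this saddle point? The calculation gives a barrier of 87.5 kcal/mol in electronic energy above the complex of the two partners at ωB97M-V/def2-TZVP//B3LYP-D3(BJ)/def2-SVP in the gas phase. Beside it stands a barrier of 82.8 kcal/mol in electronic energy above the complex of the two partners at B3LYP-D3(BJ)/def2-SVP in the gas phase. The blind forecast of 78.0 kcal/mol for the barrier in electronic energy above the complex of the two partners at B3LYP-D3(BJ)/def2-SVP in the gas phase was 4.8 kcal/mol too low.

Do the bonds change together or one after the other? Along the path C6-C3 lags behind C3-N8, and along the path C6-H8 lags behind C6-C3. The blind forecast that N8-H8 would change before C6-H8 along the path does not hold: along the path N8-H8 and C6-H8 change together. Now the shape of the path: the forecast that the path would run in two stages does not hold: along the path the bonds change in one stage.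

I move on to H8, the atom that changes partners. 75% into the stretch of the path in which the bonds change, the electronic energy at B3LYP-D3(BJ)/def2-SVP in the gas phase stands at 81.1 kcal/mol above the complex of the two partners; C6-H8 is 1.77 Å long (bond order 0.25), C3-N8 is 1.47 Å long (0.94), N8-H8 is 1.13 Å long (0.60), C6-C3 is 2.37 Å long (0.22). The point at 75% of that stretch is not the path's end: its energy stands 85.5 kcal/mol above the minimum at the product end of the path. For the whole step I get a reaction energy of -4.4 kcal/mol in electronic energy between the minima at the two ends of the path at B3LYP-D3(BJ)/def2-SVP in the gas phase.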